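Faced with `COc1cc[n:3]cc1.C=C[CH2:6][Cl:5]>>C=C[CH2:6][n+:3]1ccc(OC)cc1.[Cl-:5]`, the forecaster reasoned that N3 would attack C6 from the back and expel Cl5.

As drawn, from left to right, this step is a Menshutkin-type alkylation of an azine at nitrogen by an alkyl halide.

Partner A is `COc1cc[n:3]cc1`, which bears N3, and partner B is `C=C[CH2:6][Cl:5]`, which bears Cl5 and C6.

The drawing alone gives the essentials. In partner A a methoxy group stands on the ring carbon opposite N3. In partner B, C6 carries Cl5 and is bonded to a vinyl group. N3-C6 forms and C6-Cl5 breaks.

The forecaster reasoned that the methoxy group would push electron density onto N3 and make it a better nucleophile. It reasoned that the vinyl group beside C6 should stabilise the transition state. Cl5 should be a reasonable leaving group. The forecaster expected the polar medium to stabilise the transition state as charge separated. The forecaster concluded that these points should give one figure for the barrier.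

Its attention then moved to the geometry. The forecaster assumed a symmetric transition state for this displacement. The forecaster reasoned that C6-Cl5 would stretch beyond its normal length, and that N3-C6 would stay longer than a final bond. The forecaster pictured the two bonds as equally advanced and concluded that the transition state would be central.

The first question for the calculation is how high the step stands, and a convention comes with the answer: unless something else is named, an energy here is a free energy (harmonic, 1 atm) at PBE0-D3(BJ)/def2-TZVP on geometries from B3LYP-D3(BJ)/ma-def2-SVP (with p functions on hydrogen) in a conductor-like polarizable continuum model of acetonitrile, and a barrier is counted from the separated molecules; the geometries were optimised in that medium too. For the climb, the calculation finds a barrier in free energy (harmonic, 1 atm) above the separated molecules at PBE0-D3(BJ)/def2-TZVP//B3LYP-D3(BJ)/ma-def2-SVP (with p functions on hydrogen) in a conductor-like polarizable continuum model of acetonitrile that comes to 25.0 kcal/mol. The blind forecast of 22.0 kcal/mol for the barrier in free energy (harmonic, 1 atm) above the separated molecules at PBE0-D3(BJ)/def2-TZVP//B3LYP-D3(BJ)/ma-def2-SVP (with p functions on hydrogen) in a conductor-like polarizable continuum model of acetonitrile was 3.0 kcal/mol too low.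

For the whole step, the computed balance is a reaction energy of -8.8 kcal/mol in free energy (harmonic, 1 atm) between the separate, relaxed molecules of the two sides at PBE0-D3(BJ)/def2-TZVP//B3LYP-D3(BJ)/ma-def2-SVP (with p functions on hydrogen) in a conductor-like polarizable continuum model of acetonitrile. Turning to the frontier orbitals of the partners, the gap from the HOMO of partner A to the LUMO of partner B at B3LYP-D3(BJ)/ma-def2-SVP (with p functions on hydrogen), 6.1 eV, is smaller than the gap from the HOMO of partner B to the LUMO of partner A at B3LYP-D3(BJ)/ma-def2-SVP (with p functions on hydrogen), 6.8 eV.

The structure at the top of the climb carries a single imaginary frequency of 346i cm-1. Its geometry can be read against the start of the path, which has C6-Cl5 measuring 1.85 Å at the reactant end of the path. The optimised transition state has C6-Cl5 measuring 2.35 Å at the transition state. The forecast of 2.32 Å for C6-Cl5 was 0.03 Å too short, which counts as a hit.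

The same structure has N3-C6 measuring 2.32 Å. The forecast of 2.10 Å for N3-C6 was 0.22 Å too short. The finished bond appears as N3-C6 measuring 1.49 Å at the product end of the path.

Lengths alone leave the electronic side of the step open. Here the charges are IAO charges and the bond orders are of Wiberg's kind, in the IAO basis, at B3LYP-D3(BJ)/ma-def2-SVP (with p functions on hydrogen). The optimised transition state shows N3-C6 with a bond order of 0.23 at the transition state and C6-Cl5 with a bond order of 0.44.

Charge on the attacking atom runs from a charge of -0.34 e on N3 at the reactant end of the path to a charge of -0.24 e on N3 at the transition state. Charge on the departing atom runs from a charge of -0.19 e on Cl5 at the reactant end of the path to a charge of -0.63 e on Cl5 at the transition state. Counted by molecule, partner A has given up 0.20 e of charge at the transition state, and partner B has taken up 0.20 e of charge at the transition state.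

What remains is how far each bond has come. Expressed as progress, N3-C6 stands at 23% of its change in bond order at the transition state, and C6-Cl5 stands at 52% of its change in bond order. By this measure C6-Cl5 is ahead, so the guess that the two bonds would be equally advanced does not hold. The two forming and breaking bonds have made 38% of their change in bond order on average. The blind forecast that the transition state would be central does not hold: the transition state is early.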